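The reactant `C[C:2]1=[N:5][CH2:9][N:8]=[C:1]1N` is a ring of five atoms. C2 carries a methyl group and is doubly bonded to N5. C1 carries an amino group and is doubly bonded to N8. The methylene carbon C9 lies between the two nitrogen atoms, and C1 and C2 are joined directly.

What must change to reach `C[C-:2]=[N+:5]=[CH2:9]` and `N[C:1]#[N:8]`? Two ring bonds go: C1-C2 breaks and C9-N8 breaks. The amino carbon C1 leaves with N8, and C1-N8, drawn double in the ring, rises to a triple bond. In the other fragment C9-N5, drawn single in the ring, rises to a double bond. That fragment is drawn with a positive formal charge on N5 and a negative one on C2, which keeps its methyl group.

What shape does the saddle point have? The reacting atoms form a ring of five atoms there. This saddle point and the minima on both sides of it were optimised at B3LYP-D3(BJ)/def2-SVP in the gas phase; every other level is a single point on those geometries.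

How are the energies counted? By the convention used throughout, barriers are counted from the minimum at the reactant end of the path; unless something else is named they are given in electronic energy, in the gas phase, at B3LYP-D3(BJ)/def2-SVP.

How high is the climb out of the ring at the geometry's own level? The calculation gives a barrier of 75.3 kcal/mol in electronic energy above the minimum at the reactant end of the path at B3LYP-D3(BJ)/def2-SVP in the gas phase.

What does the same functional give once its dispersion term is left off? The answer of the calculation is a barrier of 74.9 kcal/mol in electronic energy above the minimum at the reactant end of the path at B3LYP/def2-SVP//B3LYP-D3(BJ)/def2-SVP in the gas phase.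

What does the other functional, with its own basis set, give? There the calculation finds a barrier of 77.9 kcal/mol in electronic energy above the minimum at the reactant end of the path at M06-2X/def2-TZVP//B3LYP-D3(BJ)/def2-SVP in the gas phase.

Where do the two fragments lie against the ring? At the geometry's own level the calculation gives a reaction energy of 60.5 kcal/mol in electronic energy between the minima at the two ends of the path at B3LYP-D3(BJ)/def2-SVP in the gas phase. The first of the single points yields a reaction energy of 58.8 kcal/mol in electronic energy between the minima at the two ends of the path at B3LYP/def2-SVP//B3LYP-D3(BJ)/def2-SVP in the gas phase. The second yields a reaction energy of 62.2 kcal/mol in electronic energy between the minima at the two ends of the path at M06-2X/def2-TZVP//B3LYP-D3(BJ)/def2-SVP in the gas phase.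

How much does the barrier move against the geometry's own level? According to the calculation, going from B3LYP-D3(BJ)/def2-SVP to B3LYP/def2-SVP//B3LYP-D3(BJ)/def2-SVP, in electronic energy in the gas phase, moves the barrier, counted from the minimum at the reactant end of the path, by 0.4 kcal/mol, which counts as about the same.

And for the other functional? According to the calculation, going from B3LYP-D3(BJ)/def2-SVP to M06-2X/def2-TZVP//B3LYP-D3(BJ)/def2-SVP, in electronic energy in the gas phase, raises the barrier, counted from the minimum at the reactant end of the path, by 2.6 kcal/mol.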